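Which bonds have to be made and broken in `Cl/[CH:6]=[CH:4]/[CH:9]=[CH2:5].C[C:1](C=O)=[CH2:7]>>C[C@@:1]1(C=O)[C@H:6](Cl)[CH:4]=[CH:9][CH2:5][CH2:7]1`? The new bonds are C5-C7 and C6-C1, and each joins one end of the chain that carries chlorine to one of the two alkene carbons of the other molecule. C7-C1, C4-C6 and C5-C9 each drop to a single bond, and C9-C4 rises to a double bond. No bond breaks outright.

What do the two new bonds build? C5-C7 and C6-C1 close a six-membered ring in the product, with chlorine on C6 and both the methyl and the formyl group on C1. The double bond left in that ring is C9-C4. As drawn, from left to right, this step is a Diels-Alder reaction.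

Where do the structures for the energies come from? The saddle point and the minima on both sides were optimised at B3LYP-D3(BJ)/def2-SVP, and M06-2X/6-311+G(d,p) and ωB97M-V/def2-TZVP are single points on those geometries. At the saddle point the reacting atoms form a ring of six atoms, and the shape is endo, with the formyl group s-cis to the reacting C7-C1 double bond.

Two questions are open: what does leaving the geometry's own level do to the barrier, and how high is the barrier at each level? Here the level is B3LYP-D3(BJ)/def2-SVP in the gas phase, energies are told in electronic energy and a barrier is measured from the separated molecules, save where something else is named. In the calculation, going from B3LYP-D3(BJ)/def2-SVP to M06-2X/6-311+G(d,p)//B3LYP-D3(BJ)/def2-SVP, in electronic energy in the gas phase, raises the barrier, counted from the separated molecules, by 4.8 kcal/mol. The other single point then comes in: going from B3LYP-D3(BJ)/def2-SVP to ωB97M-V/def2-TZVP//B3LYP-D3(BJ)/def2-SVP, in electronic energy in the gas phase, raises the barrier, counted from the separated molecules, by 8.2 kcal/mol.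

With the shifts told, how high does the barrier stand at each of the three levels? As the calculation has it, keeping the structures of the saddle point and of the minima on both sides as B3LYP-D3(BJ)/def2-SVP gave them, the barrier in electronic energy above the separated molecules in the gas phase is 10.4 kcal/mol at B3LYP-D3(BJ)/def2-SVP, 15.2 kcal/mol at M06-2X/6-311+G(d,p) and 18.6 kcal/mol at ωB97M-V/def2-TZVP.

What of the step as a whole, from the two reactants to the product? For this change, the calculation gives a -41.9 kcal/mol reaction energy between the separate, relaxed molecules of the two sides, in electronic energy at B3LYP-D3(BJ)/def2-SVP in the gas phase. Next comes a -44.5 kcal/mol reaction energy between the separate, relaxed molecules of the two sides, in electronic energy at M06-2X/6-311+G(d,p)//B3LYP-D3(BJ)/def2-SVP in the gas phase. The third entry is a -43.2 kcal/mol reaction energy between the separate, relaxed molecules of the two sides, in electronic energy at ωB97M-V/def2-TZVP//B3LYP-D3(BJ)/def2-SVP in the gas phase.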